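We have two molecules on the board, a butadiene that carries bromine on an inner carbon, and formaldehyde, and on the right a six-membered ring holding one oxygen and one double bond.

`Br[C:9]([CH:7]=[CH2:3])=[CH2:1].[CH2:2]=[O:5]>>Br[C:9]1=[CH:7][CH2:3][O:5][CH2:2][CH2:1]1`

Two bonds form, C1-C2 and C3-O5, and nothing breaks outright. For the starting point, where the path begins, the two partners lie side by side in one complex.

Reactant end of the path, transition state, product end: in that order, the labelled atoms' IAO charges, at B3LYP-D3(BJ)/def2-SVP, in e: C1 -0.29, -0.29, -0.26; C9 -0.03, 0.00, -0.05; C7 -0.14, -0.18, -0.18; C3 -0.27, -0.14, -0.03; C2 0.15, 0.05, -0.03; O5 -0.35, -0.44, -0.39.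

C3 is the methylene end of the vinyl group, the terminus of the diene that sits away from the bromine-bearing carbon, and it is the carbon that the carbonyl oxygen meets. For this atom the calculation finds that on the way to the transition state C3 has become more positive by 0.13 e: the largest such shift among the labelled atoms.

Bond by bond, the Wiberg order (IAO basis, at B3LYP-D3(BJ)/def2-SVP) at the reactant end of the path, the transition state, the product end: C1-C2 0.00, 0.48, 0.99; C3-O5 0.01, 0.32, 0.98; C9-C7 1.08, 1.37, 1.87; C1-C9 1.89, 1.40, 1.03; C7-C3 1.91, 1.52, 1.01; C2-O5 1.99, 1.48, 0.97.

C1-C2 joins the methylene end next to the bromine-bearing carbon to the carbon of formaldehyde, while C3-O5 joins the other diene terminus to the oxygen. In the computed bond orders, at the transition state C1-C2, which forms, has gone through 48% of its change in bond order, the most among the bonds that form or break, and C3-O5, which forms, through 32%, the least.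

C1-C2 makes up 68% of the stretching of the two forming bonds in the transition state's imaginary mode (552i cm-1): the largest share.

C3 has two changing bonds ending at it, the new one to oxygen and the one to its vinyl neighbour C7. The Wiberg orders of an atom's own changing bonds, summed at the reactant end of the path, then at the transition state, then at the product end: C3 (C3-O5 and C7-C3): 1.92, 1.84, 1.99, with a value at the transition state that is neither its lowest nor its highest by as much as 0.10.

For the two partners, the bromodiene and formaldehyde, closing this ring comes out of the calculation with a 21.7 kcal/mol barrier in electronic energy above the separated molecules at ωB97M-V/def2-TZVP//B3LYP-D3(BJ)/def2-SVP in the gas phase.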